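A: Start with the drawing, `CC(C)(C)O/[CH:6]=[CH:8]/[CH2:5][O:4][CH:2]=[CH2:1]`. O4 sits between a vinyl group, C1 and C2, and the methylene C5. C5 is joined to C8, C8 is doubly bonded to C6, and C6 bears the tert-butoxy group.

B: So the six labelled atoms form one open chain, from C1 through C2, O4, C5 and C8 to C6. What does the product show?

A: `CC(C)(C)O[C@@H:6]([CH2:1][CH:2]=[O:4])[CH:8]=[CH2:5]`. C1-C6 forms and O4-C5 breaks. C2-O4 rises to a double bond, an aldehyde. C5-C8 rises to a double bond, a terminal vinyl group. C1-C2 drops to a single bond, and C8-C6 drops to a single bond. C6 keeps its tert-butoxy group and becomes a stereocentre.

B: And the shape at the saddle point?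

A: There the reacting atoms form a ring of six atoms, a chair. The saddle point and the minima on both sides were optimised at B3LYP-D3(BJ)/def2-SVP in the gas phase. The two other levels are single points on those structures.

B: Then my questions. How high is the barrier? What happens to it when the dispersion correction is left out of the level's name, and what when the basis set is changed?

A: The convention comes before any number: unless something else is named, an energy here is an electronic energy at B3LYP-D3(BJ)/def2-SVP in the gas phase, and a barrier is counted from the reactant at its lowest located minimum.

B: Good. Give me the shifts, with the uncorrected level as the opener.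

A: In the calculation, going from B3LYP-D3(BJ)/def2-SVP to B3LYP/def2-SVP//B3LYP-D3(BJ)/def2-SVP, in electronic energy in the gas phase, raises the barrier, counted from the reactant at its lowest located minimum, by 4.2 kcal/mol.

B: And with the other basis set?

A: For that one, going from B3LYP-D3(BJ)/def2-SVP to B3LYP-D3(BJ)/def2-TZVP//B3LYP-D3(BJ)/def2-SVP, in electronic energy in the gas phase, lowers the barrier, counted from the reactant at its lowest located minimum, by 1.3 kcal/mol.

B: Now the barriers themselves, in the same sequence of levels.

A: The geometry's own level has a 26.1 kcal/mol barrier in electronic energy above the reactant at its lowest located minimum at B3LYP-D3(BJ)/def2-SVP in the gas phase.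

B: Next.

A: The single points that come next yield a 30.4 kcal/mol barrier in electronic energy above the reactant at its lowest located minimum at B3LYP/def2-SVP//B3LYP-D3(BJ)/def2-SVP in the gas phase.

B: And the remaining level?

A: Its single points come to a 24.8 kcal/mol barrier in electronic energy above the reactant at its lowest located minimum at B3LYP-D3(BJ)/def2-TZVP//B3LYP-D3(BJ)/def2-SVP in the gas phase.

B: The product side is still open. What do the reaction energies look like?

A: Computed on the optimised structures, the step has a reaction energy in electronic energy between the separate, relaxed molecules of the two sides at B3LYP-D3(BJ)/def2-SVP in the gas phase that comes to -12.6 kcal/mol.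

B: And at the uncorrected level?

A: The same step then has a reaction energy in electronic energy between the separate, relaxed molecules of the two sides at B3LYP/def2-SVP//B3LYP-D3(BJ)/def2-SVP in the gas phase that comes to -9.5 kcal/mol.

B: And the third level?

A: Here the step has a reaction energy in electronic energy between the separate, relaxed molecules of the two sides at B3LYP-D3(BJ)/def2-TZVP//B3LYP-D3(BJ)/def2-SVP in the gas phase that comes to -11.2 kcal/mol.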